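The exam question asks how the reaction `O=[N+:6]([O-])[C@:9](c1ccoc1)(C1CC1)[C:8](=[O:1])[O-:5]>>[O:1]=[C:8]=[O:5].[O-][N+:6]([O-])=[C:9](c1ccoc1)C1CC1` runs along its path and how high its barrier is.

At the reactant end stands the anion `[O:1]=[C:8]([O-:5])[C@@:9](c1ccoc1)(C1CC1)[N+:6](=O)[O-]`, in which C9 is bonded to four neighbours: N6, C8 and one carbon of each of two rings. One ring is a furan with five ring atoms, and the other is a cyclopropyl ring with three. C8 carries O1 and O5. O1 is drawn with a double bond to C8, and O5 is drawn with a single bond and a negative formal charge. N6 is a nitro nitrogen with a positive formal charge and two oxygens, one of them drawn with a negative formal charge.

On the right of the arrow stand two species. One is carbon dioxide, `[O:1]=[C:8]=[O:5]`, which contains C8, O1 and O5. The other is `[O-][N+:6]([O-])=[C:9](c1ccoc1)C1CC1`, in which C9 keeps both rings and N6, and N6 carries two oxygens drawn with negative formal charges. Reading across the arrow, C8-C9 is the one bond that breaks. O5-C8 rises to a double bond. C9-N6 rises to a double bond, and the double bond from N6 to one of its oxygens drops to a single bond.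

As drawn, from left to right, this step is a loss of carbon dioxide from a nitroacetate anion.

Along the path the bonds change in one stage.

Two conventions apply. Energies are given in electronic energy at B3LYP-D3(BJ)/ma-def2-SVP (with p functions on hydrogen) in a conductor-like polarizable continuum model of water and a barrier is counted from the minimum at the reactant end of the path, unless something else is named; the geometries were optimised in that medium too. Bond orders are Wiberg bond orders in the IAO basis.

The bond to watch throughout is C8-C9, with its two atoms C8 and C9. The point at 2% of the stretch of the path in which the bonds change has an electronic energy at B3LYP-D3(BJ)/ma-def2-SVP (with p functions on hydrogen) in a conductor-like polarizable continuum model of water of 3.5 kcal/mol above the minimum at the reactant end of the path, with 1.63 Å for C8-C9 (bond order 0.79).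

At what place on the stretch is C8-C9 half changed? C8-C9 is half changed at 59% of the stretch of the path in which the bonds change.

Where does the transition state lie? 67% of that stretch lies before the transition state.

How far has the breaking bond changed at the transition state? At the transition state the breaking bond stands at 62% of its change in bond order; under 40% counts as early and over 60% as late, so it is late; the per cent of the stretch measures something else, the place on the way.

How high is the transition state? In the calculation, the climb comes out as a 10.4 kcal/mol barrier in electronic energy above the minimum at the reactant end of the path at B3LYP-D3(BJ)/ma-def2-SVP (with p functions on hydrogen) in a conductor-like polarizable continuum model of water. Beside it stands a 15.0 kcal/mol barrier in electronic energy above the minimum at the reactant end of the path at ωB97M-V/def2-TZVP//B3LYP-D3(BJ)/ma-def2-SVP (with p functions on hydrogen) in a conductor-like polarizable continuum model of water.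

Then C8-C9 is the bond to look at again. The point at 76% of the stretch of the path in which the bonds change has an electronic energy at B3LYP-D3(BJ)/ma-def2-SVP (with p functions on hydrogen) in a conductor-like polarizable continuum model of water of 9.9 kcal/mol above the minimum at the reactant end of the path, with 2.27 Å for C8-C9 (bond order 0.21). The point at 76% of that stretch is not the path's end: its energy stands 9.2 kcal/mol above the minimum at the product end of the path. The calculation gives a reaction energy of 0.7 kcal/mol in electronic energy between the minima at the two ends of the path at B3LYP-D3(BJ)/ma-def2-SVP (with p functions on hydrogen) in a conductor-like polarizable continuum model of water.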